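In `COC(=O)c1ccc([C@H:3]2[CH:2]=[CH:9][CH2:5][O:8][S@:4]2=O)cc1>>COC(=O)c1ccc(/[CH:3]=[CH:2]/[CH:9]=[CH2:5])cc1.O=[S:4]=[O:8]`, C3 carries one hydrogen and a benzene ring whose para position holds a methyl ester group, and its two ring neighbours are S4 and the alkene carbon C2. The step drawn here, read from left to right, is a retro-hetero-Diels-Alder loss of sulfur dioxide from a sultine to a diene. The left side is a single molecule, with a six-membered ring that runs C3, C2, C9, C5, O8, S4 and back to C3. C2 and C9 share the ring's carbon-carbon double bond and each bears one hydrogen. C5 is a methylene carbon between C9 and the ring oxygen O8. S4 is bonded to C3 and O8 and bears a second oxygen, drawn doubly bonded outside the ring. C3 and S4 are both stereocentres as drawn. The right side holds two molecules. One is an open chain of four carbons, C3, C2, C9 and C5, with the benzene ring at C3 and a methylene end at C5; its double bond between C3 and C2 is drawn trans. The other is sulfur dioxide, built from S4, O8 and the second oxygen. Two bonds break: C3-S4 and C5-O8. C3-C2 rises to a double bond, as do C9-C5 and O8-S4, and C2-C9 drops to a single bond. One set of geometries, optimised at B3LYP-D3(BJ)/def2-SVP, serves both levels; all energies are electronic energies in the gas phase; reaction energies are differences between the separate, relaxed molecules of the two sides. This step's reaction energy is 7.8 kcal/mol at M06-2X/def2-TZVP and 6.2 kcal/mol at ωB97M-V/def2-TZVP: the reaction energy shifts by -1.6 kcal/mol. Among the 326 steps counted for this class, the shift has its median at -2.0 kcal/mol; -2.5 kcal/mol to -1.1 kcal/mol holds eight of ten; this step, one of those counted, lies inside that span. Given a further step of the class, the reaction energy at ωB97M-V/def2-TZVP is estimated as the one at M06-2X/def2-TZVP less 2.0 kcal/mol, with a margin of 0.9 kcal/mol (how far that span reaches from its median); that margin is on the change of level alone. This step by the rule: 7.8 kcal/mol less 2.0 kcal/mol comes to 5.8 kcal/mol, against 6.2 kcal/mol at ωB97M-V/def2-TZVP; the difference, 0.4 kcal/mol, is inside the margin.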